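`O=c1o[cH:7][cH:2][cH:4][c:5]1Cl.[CH:1]#[CH:8]>>O=C1O[C@@H:7]2[CH:2]=[CH:4][C@@:5]1(Cl)[CH:1]=[CH:8]2`

`O=c1o[cH:7][cH:2][cH:4][c:5]1Cl.c1ccc([C:1]#[CH:8])nc1>>O=C1O[C@H:7]2[CH:2]=[CH:4][C@:5]1(Cl)[C:1](c1ccccn1)=[CH:8]2`

The two reactions drawn here belong to one class: read from left to right, each is a Diels-Alder reaction of a 2-pyrone with an alkyne.

The single change between the two structures sits on C1: the hydrogen member carries a hydrogen there, and the 2-pyridyl member carries a pyridine ring attached through the ring carbon next to its nitrogen. C1 is one end of the alkyne triple bond, and C8, the other end, bears a hydrogen in both members. The alkyne of the hydrogen member is acetylene; that of the 2-pyridyl member is an ethynyl pyridine. The diene partner is identical in both: a six-membered ring of one oxygen and five carbons, with a ring carbonyl group. Chlorine stands on C5, next to the carbonyl carbon, and C7 is bonded to the ring oxygen.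

Two bonds form, C5-C1 and C7-C8, and no bond is drawn as breaking. The changed group therefore stands directly on a reacting atom: C1 gains the new bond to C5. Within the ring, C5-C4 and C2-C7 each drop to a single bond, and C4-C2 rises to a double bond. The triple bond C1-C8 becomes a double bond. Each product is a bridged bicyclic lactone with C5 and C7 as its bridgeheads. Three bridges link them: the carbonyl carbon with the ring oxygen, C4-C2, and C1-C8. In the product of the 2-pyridyl member, the pyridine ring stands on C1, directly bonded to the bridgehead C5 that carries the chlorine.

The energies at both levels rest on the geometries optimised at B3LYP-D3(BJ)/def2-SVP; at 1.0 kcal/mol or less a gap counts as too close to call; the two barriers have the same kind of zero: the separated molecules; all barriers here are electronic energies in the gas phase.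

At B3LYP-D3(BJ)/def2-SVP the calculation gives 17.9 kcal/mol for the hydrogen member and 12.3 kcal/mol for the 2-pyridyl member; the 2-pyridyl member's is the lower by 5.6 kcal/mol.

The hydrogen member comes to a barrier of 21.9 kcal/mol at ωB97M-V/def2-TZVP, the 2-pyridyl member to one of 19.5 kcal/mol; the 2-pyridyl member's is the lower by 2.4 kcal/mol.

With the change of level the hydrogen member's barrier moves by +4.0 kcal/mol and the 2-pyridyl member's by +7.2 kcal/mol; the gap, the 2-pyridyl member's barrier less the hydrogen member's, goes from -5.6 kcal/mol to -2.4 kcal/mol: a move of 3.2 kcal/mol.

Taking the counted pairs of the class together, 533 pairs of 315 reactions, the median size of a barrier's move is 4.6 kcal/mol, that of a gap's move 0.6 kcal/mol; 1.4 kcal/mol or less is the move of eight gaps in ten; the order that is called at B3LYP-D3(BJ)/def2-SVP, in 344 pairs, stands at ωB97M-V/def2-TZVP in 251, is turned round in 14 and is too close to call in 79; this pair is among those counted.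

If a further pair of this class is in question, the estimate of the gap at ωB97M-V/def2-TZVP is the gap at B3LYP-D3(BJ)/def2-SVP, to within 1.4 kcal/mol in eight cases of ten; the barriers themselves move at least twice as far: 4.6 kcal/mol in the median against 0.6 kcal/mol; the 1.4 kcal/mol comes from the spread of the gaps' moves and says nothing of the error of either level.

With 3.2 kcal/mol, the move of this pair's gap lies beyond the allowance of 1.4 kcal/mol; the pair's order holds: the 2-pyridyl member has the lower barrier at B3LYP-D3(BJ)/def2-SVP and at ωB97M-V/def2-TZVP.

How often such an estimate holds was counted on some computed cases of the class; for further cases it may hold less often.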